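Notes to self on the carbon monoxide insertion, `[C-:8]#[O+:6].[H]/N=[C:4]1/C(C)N[N:9]1C>>[H]/N=[C:4]1/C(C)N[N:9](C)[C:8]1=[O:6]`.

Start with what the drawings show. The ring partner `[H]/N=[C:4]1/C(C)N[N:9]1C` is a four-membered ring holding two neighbouring nitrogens and two carbons. C4 is a ring carbon and carries the exocyclic imine group, whose nitrogen bears a hydrogen. On one side C4 is bonded to N9, on the other to the ring carbon that carries a methyl group. N9 has a methyl group of its own and is bonded to the second ring nitrogen, which bears a hydrogen. The other partner is `[C-:8]#[O+:6]`, drawn with a formal negative charge on C8 and a formal positive charge on O6.

In the product `[H]/N=[C:4]1\[C:8](=[O:6])[N:9](C)NC1C` the ring has five members. C8 now stands between C4 and N9 and carries O6 as a carbonyl oxygen. Reading the bonds off: C8-C4 forms, N9-C8 forms, and N9-C4 breaks. The triple bond drawn for C8-O6 drops to a double bond. C8, C4 and N9 make up a three-membered ring at the transition state, and O6 hangs outside it.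

Questions to carry along the path. Where in the stretch of bond changes does the transition state lie? Does the old ring bond give way while the new nitrogen-carbon bond is made, or one after the other? How high is the barrier?

Conventions, once: the bond orders are of Wiberg's kind, in the IAO basis, and what follows is electronic energy at B3LYP-D3(BJ)/def2-SVP in the gas phase wherever nothing else is named, with each barrier counted from the complex of the two partners.

The thing to look at on the way up is the triangle of C8, C4 and N9, all three edges side by side. The calculation finds that at 25% of the stretch of the path in which the bonds change the electronic energy at B3LYP-D3(BJ)/def2-SVP in the gas phase is 47.5 kcal/mol above the complex of the two partners, with C8-C4 at 1.88 Å (bond order 0.35), N9-C8 at 1.92 Å (0.38), N9-C4 at 1.59 Å (0.77).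

Next, the location of the top. In the computed path the transition state comes at 34% of the stretch of the path in which the bonds change. The climb comes out as a 55.2 kcal/mol barrier in electronic energy above the complex of the two partners at B3LYP-D3(BJ)/def2-SVP in the gas phase. A single-point energy on the same geometries yields a 62.7 kcal/mol barrier in electronic energy above the complex of the two partners at ωB97M-V/def2-TZVP//B3LYP-D3(BJ)/def2-SVP in the gas phase.

Now the question of sequence for the two bonds at N9. Along the path N9-C4 and N9-C8 change together.

What remains is the product end. There the things to check are the two ring bonds at C8, the distance across the former ring bond, and the energy. On the computed path, at 99% of the stretch of the path in which the bonds change the electronic energy at B3LYP-D3(BJ)/def2-SVP in the gas phase is 16.0 kcal/mol below the complex of the two partners, with C8-C4 at 1.51 Å (bond order 0.93), N9-C8 at 1.41 Å (1.06), N9-C4 at 2.28 Å (0.03).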